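In the reaction as drawn, `O=[CH:8]O.[H]/[N:3]=[CH:2]/[CH:10]=[C:9]=[NH:6]>>[H]/[N:6]=[C:9]([C:8](=O)O)/[CH:10]=[CH:2]\[NH2:3]`, formic acid brings C8, which bears a carbonyl oxygen, a hydroxyl group and the hydrogen H8, and its partner is an open chain of five heavy atoms, N3, C2, C10, C9 and N6. This step is classed by the bonds that change in it: a carbon-carbon bond forms, a hydrogen-nitrogen bond forms, a carbon-hydrogen bond breaks, a carbon-carbon single bond becomes a double bond, a carbon-carbon double bond becomes a single bond and a carbon-nitrogen double bond becomes a single bond; the other members are steps that start from two molecules, taken from a public data set and computed anew, that share this pattern. In the steps of one class the same bonds change and the same ones share an atom; the members have at most 9 non-hydrogen atoms. In the chain, N3 is doubly bonded to C2 and carries one hydrogen, C2 and C10 each carry one hydrogen and are joined by a single bond, and C9 stands between double bonds to C10 and to N6, with one hydrogen on N6. C9 bears no hydrogen, and this central carbon of the cumulated pair of double bonds is the atom that C8 bonds to. The new C8-C9 bond joins the two molecules. The C8-H8 bond breaks, and the N3-H8 bond forms at N3, three bonds along the chain from C9. In the same step N3-C2 drops to a single bond, C10-C2 rises to a double bond and C9-C10 drops to a single bond. In the product, C8 is the carbon of a carboxylic acid group on C9, and N3 is an amino group on C2, bearing two hydrogens. The geometries come from B3LYP-D3(BJ)/def2-SVP; the barriers, electronic energies in the gas phase, count from the separated molecules. This step's barrier reads 27.9 kcal/mol at B3LYP/def2-SVP and 22.6 kcal/mol at B3LYP-D3(BJ)/def2-SVP, a move by -5.3 kcal/mol. Its class, 51 steps computed alike, has a median of -6.1 kcal/mol for that change, with eight of ten from -7.5 kcal/mol to -5.0 kcal/mol: this step lies inside that span. With the median of the class added, the barrier at B3LYP/def2-SVP met the one at B3LYP-D3(BJ)/def2-SVP within 1.4 kcal/mol in eight of ten or more of the counted steps; the same sum and allowance serve for a next step computed alike. If nothing is added, this step's barrier at B3LYP/def2-SVP is 5.3 kcal/mol off the one at B3LYP-D3(BJ)/def2-SVP; once the median is added the distance is 0.8 kcal/mol (the sum: 21.8 kcal/mol): within the allowance. This step is one of the 51 steps counted.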